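`[BH3-:7][NH3+:3].c1coc([C:9](C2CC2)=[O:6])n1>>[BH2:7][NH2:3].c1coc([C@H:9](C2CC2)[OH:6])n1`

`[BH3-:7][NH3+:3].C1COC([C:9](C2CC2)=[O:6])O1>>[BH2:7][NH2:3].C1COC([C@@H:9](C2CC2)[OH:6])O1`

One class holds both reactions shown: taken from left to right as drawn, either one is a transfer of two hydrogens from an amine borane to a carbonyl group.

Both reactions have the amine borane `[BH3-:7][NH3+:3]` on the left-hand side, with H7 on B7 and H3 on N3, and beside it a ketone whose carbonyl carbon C9 carries a cyclopropyl group. Both have `[BH2:7][NH2:3]` on the right-hand side, in which B7 and N3 each carry two hydrogens, and beside it a secondary alcohol, with the former H7 on C9 and the former H3 on O6. H7-C9 and H3-O6 are new bonds of the right-hand side. B7-H7 and H3-N3 are lost. C9-O6 drops to a single bond. The one group that is changed stands on C9. The oxazol-2-yl member, with the ketone `[O:6]=[C:9](c1ncco1)C1CC1` and the alcohol `[OH:6][C@H:9](c1ncco1)C1CC1`, has there a five-membered ring holding one nitrogen and one oxygen, bonded to C9 through the ring carbon between these two atoms. The 1,3-dioxolan-2-yl member, with the ketone `[O:6]=[C:9](C1CC1)C1OCCO1` and the alcohol `[OH:6][C@H:9](C1CC1)C1OCCO1`, has there a saturated five-membered ring holding two oxygens, bonded to C9 through the ring carbon between them. On both sides of each reaction, the group sits directly on an atom whose bonds change.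

A reaction energy is, for both members, the difference between the separate, relaxed molecules of the two sides, left-hand side subtracted from right-hand side; reactants and products keep the structures optimised at B3LYP-D3(BJ)/def2-SVP, where their harmonic frequencies are computed as well; two reaction energies within 1.0 kcal/mol of each other are too close to call; otherwise the more negative one is named as the lower; the reaction energies compared come from the single level B3LYP-D3(BJ)/def2-SVP, for the gas phase; zero-point correction means adding, for each molecule, the energy that its harmonic vibrations keep at absolute zero. The oxazol-2-yl member's reaction energy in electronic energy amounts to -15.5 kcal/mol, the 1,3-dioxolan-2-yl member's to -21.4 kcal/mol, so that the 1,3-dioxolan-2-yl member lies 5.9 kcal/mol lower. In the zero-point-corrected energy, -14.7 kcal/mol is computed as the reaction energy of the oxazol-2-yl member, -20.0 kcal/mol as that of the 1,3-dioxolan-2-yl member; the 1,3-dioxolan-2-yl member's reaction energy is the lower of the two, by 5.3 kcal/mol. On paper, the 1,3-dioxolan-2-yl member's reaction forwards and the oxazol-2-yl member's backwards add up to an exchange, whose energy is the 1,3-dioxolan-2-yl member's reaction energy less the oxazol-2-yl member's. As the kind of energy changes, the oxazol-2-yl member's reaction energy shifts by +0.8 kcal/mol, the 1,3-dioxolan-2-yl member's by +1.4 kcal/mol; that takes the difference from -5.9 kcal/mol to -5.3 kcal/mol: a change of 0.6 kcal/mol. The count for this class covers 271 pairs built from 249 reactions: one reaction energy shifts by 1.5 kcal/mol and a pair's difference by 0.2 kcal/mol (median sizes); in eight pairs out of ten the difference changes by 0.4 kcal/mol at most; of 198 pairs with a lower member in electronic energy, that member is still the lower in the zero-point-corrected energy in 186, the other one in none, and the call is too close in 12; this pair is part of that count. Looking ahead to the next pair of this class, the difference in electronic energy serves as the estimate in the zero-point-corrected energy, to within 0.4 kcal/mol eight times out of ten; the ranking is kept in 186 of 198 ranked pairs; for a single reaction energy the median shift is 1.5 kcal/mol, two times the difference's 0.2 kcal/mol or more; whether the harmonic treatment is right in itself, these counts do not say. Carried over unchanged, this pair's difference would be off by 0.6 kcal/mol, outside the 0.4 kcal/mol allowed; in electronic energy as in the zero-point-corrected energy, the lower reaction energy belongs to the 1,3-dioxolan-2-yl member.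

How often such an estimate holds was counted on some computed cases of the class; for further cases it may hold less often.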